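On seeing `[CH2:7]=[CH:4]/[CH:9]=[CH:6]\[C:5](=[CH2:8])c1ccccn1` and `[CH:9]1=[CH:4][CH2:7][CH2:8][C:5](c2ccccn2)=[CH:6]1`, the forecaster thought of a thermal ring closure of a triene. That reading starts from what is drawn. The chain of six carbons runs from C8 through C5, C6, C9 and C4 to C7, and both ends are methylene carbons. The pyridyl group stands on C5. In the product a six-membered ring has appeared, and C7-C8 is its new bond. C7-C4, C9-C6 and C5-C8 each drop to a single bond, while C4-C9 and C6-C5 each rise to a double bond.

What would somebody have to settle who had only these drawings? How high the barrier is, how wide the gap between the two chain ends is at the saddle point, and where along the way that saddle point lies. The forecaster reasoned that the unsubstituted triene sets the scale for the barrier. It reasoned that the aryl group on an internal carbon would stabilise the open chain and the delocalised transition state alike, so that its net effect should be slight. The barrier was therefore expected to lie a shade below that of the parent closure. For the forming bond the forecaster pictured a long contact between the two termini at the transition state. It thought the new bond would be about midway formed there and that the double bonds would be partway through their shift, so it expected a transition state that is central.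

Is the stationary point really a saddle point of this closure? The optimised structure has a single imaginary frequency of 523i cm-1. How wide is the gap between the methylene ends there? The geometry shows a C7-C8 distance of 2.28 Å at the transition state, against a C7-C8 distance of 1.53 Å at the product end of the path. On that contact, the blind forecast of 2.18 Å for C7-C8 at the transition state is 0.10 Å shorter than the calculated value and counts as a hit.

A distance alone says nothing about how the electrons are shared, and so a measure of bonding has to be fixed: the bond orders are of Wiberg's kind, in the IAO basis and the charges are IAO charges, at B3LYP-D3(BJ)/def2-SVP. By that measure the structure carries a C7-C8 bond order of 0.41 at the transition state. What of the three bonds drawn double in the open chain? They stand at a C7-C4 bond order of 1.50, a C9-C6 bond order of 1.47 and a C5-C8 bond order of 1.43. The two bonds drawn single in the chain show a C4-C9 bond order of 1.39 and a C6-C5 bond order of 1.33. Does charge pile up on either terminus on the way? The calculation finds C7 with a charge of -0.28 e at the reactant end of the path and C7 with a charge of -0.27 e at the transition state. Its partner appears as C8 with a charge of -0.28 e at the reactant end of the path and C8 with a charge of -0.27 e at the transition state. Do the six bonds move as one event or in separate phases? Along the path the bonds change in one stage. How far along is the new bond? C7-C8 has covered 40% of the way to its product bond order at the transition state. As to where the saddle point lies, the blind forecast that the transition state would be central holds: the saddle point is central.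

Now the energies, and the convention comes before any of them: unless something else is named, an energy here is an enthalpy at ωB97M-V/def2-TZVP on geometries from B3LYP-D3(BJ)/def2-SVP in the gas phase, and a barrier is counted from the minimum at the reactant end of the path. What does the closure release? Ring and chain are separated by a reaction energy of -26.5 kcal/mol in enthalpy between the minima at the two ends of the path at ωB97M-V/def2-TZVP//B3LYP-D3(BJ)/def2-SVP in the gas phase. Does a surrounding medium touch the climb? In the continuum treatment, going from the gas phase to the SMD (solvation model based on density) continuum model of toluene at B3LYP-D3(BJ)/def2-SVP, in electronic energy, lowers the barrier, counted from the reactant at its lowest located minimum, by 1.1 kcal/mol. For the other medium, going from the gas phase to the SMD (solvation model based on density) continuum model of acetonitrile at B3LYP-D3(BJ)/def2-SVP, in electronic energy, lowers the barrier, counted from the reactant at its lowest located minimum, by 1.3 kcal/mol. How much hangs on the functional? On the geometries optimised at B3LYP-D3(BJ)/def2-SVP, the saddle point's and those of the minima on both sides, the barrier in enthalpy above the minimum at the reactant end of the path in the gas phase comes to 17.4 kcal/mol at B3LYP-D3(BJ)/def2-SVP, 16.3 kcal/mol at PBE0-D3(BJ)/def2-SVP, 16.8 kcal/mol at PBE0-D3(BJ)/def2-TZVP, 21.9 kcal/mol at ωB97X-D/6-311+G(d,p) and 22.2 kcal/mol at ωB97M-V/def2-TZVP. The blind forecast of 27.5 kcal/mol for the barrier in enthalpy above the minimum at the reactant end of the path at ωB97M-V/def2-TZVP//B3LYP-D3(BJ)/def2-SVP in the gas phase lies 5.3 kcal/mol over the calculated value.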